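What did the forecaster think on seeing `C1O[CH:2]=[N:9][C@H:4]2C[C@@H:5]12` beside `C1O[C@H:2]2[N:9]=[CH:4]C[C@@H:5]12`? The forecaster pictured a carbon shift of the kind a cyclopropane makes when it carries an unsaturated neighbour, here with an imine in that role. The drawn structures show what has to happen. C4, C5 and an unlabelled methylene make up a three-membered ring. C4 carries N9, and N9 is doubly bonded to C2. C5-C4 breaks and C5-C2 forms, so C5 moves from one end of the three-atom chain to the other.

How high should the barrier be? The forecaster reasoned that such a shift would be forbidden as a smooth process in the simple orbital sense. It expected a stretched saddle point of diradical kind, with the migrating carbon expected to be weakly bound to both ends. The forecaster thought that C5 would get only slight radical stabilisation from its surroundings. It reasoned that the radical left at C4 would be spread over C4, N9 and C2, and that this spreading should make the cost smaller than for an all-carbon analogue. The forecaster judged that the ring closing in the product would constrain the approach of C5 to C2. A barrier guessed on those lines would be a demanding one.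

What about the geometry? The forecaster expected the breaking bond to be stretched past a normal single bond and expected the forming bond to be still longer. The forecaster assumed that breaking and making would be roughly balanced, so that the saddle point should lie in the middle of the path.

Now the calculation, one question after the other. What kind of saddle point is it? The optimised structure has the reacting atoms in a ring of four atoms, and it has a single imaginary frequency of 551i cm-1. Which bonds move in that mode? Of the stretching of the two forming and breaking bonds in the imaginary mode, C5-C2 makes up 48%, and of the stretching of the two forming and breaking bonds in the imaginary mode, C5-C4 makes up 52%.

How long is the forming bond? The product end of the path has C5-C2 measuring 1.55 Å at the product end of the path, and the saddle point has C5-C2 measuring 2.05 Å at the transition state. On this distance, the forecast of 2.25 Å for C5-C2 came out 0.20 Å too long.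

And the breaking bond? It starts with C5-C4 measuring 1.51 Å at the reactant end of the path and reaches C5-C4 measuring 1.94 Å at the transition state. The forecast of 2.15 Å for C5-C4 came out 0.21 Å too long.

Lengths alone do not tell how much bonding remains, and a definition is needed here: by bond order is meant the Wiberg bond order in the IAO basis, by charge the IAO charge, at B3LYP-D3(BJ)/def2-SVP. The computed saddle point shows a C5-C2 bond order of 0.34 at the transition state and a C5-C4 bond order of 0.46. The chain between the two ends has an N9-C4 bond order of 1.21 and a C2-N9 bond order of 1.35. Does charge move as well? C5 goes from a charge of -0.16 e on C5 at the reactant end of the path to a charge of -0.19 e on C5 at the transition state. C4 goes from a charge of -0.02 e on C4 at the reactant end of the path to a charge of 0.13 e on C4 at the transition state. For C2 the pair is a charge of 0.19 e on C2 at the reactant end of the path and a charge of 0.31 e on C2 at the transition state.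

How are the changes spread over the path? Along the path the bonds change in one stage. How far has each bond come at the top? C5-C2 has covered 34% of the way to its product bond order at the transition state, and C5-C4 has covered 52% of the way to its product bond order. For the pair, the two forming and breaking bonds have made 43% of their change in bond order on average. Concerning the place of the saddle point, the blind forecast that the transition state would be central holds: the transition state is central.

The energies remain, and they need a convention: the level is ωB97M-V/def2-TZVP//B3LYP-D3(BJ)/def2-SVP in the gas phase and the energies are given in electronic energy, unless something else is named; a barrier is counted from the minimum at the reactant end of the path. Where do the two ends stand relative to each other? The calculation finds a reaction energy in electronic energy between the minima at the two ends of the path at ωB97M-V/def2-TZVP//B3LYP-D3(BJ)/def2-SVP in the gas phase that comes to 1.3 kcal/mol. What does the passage itself cost? The climb comes out as a barrier in electronic energy above the minimum at the reactant end of the path at ωB97M-V/def2-TZVP//B3LYP-D3(BJ)/def2-SVP in the gas phase that comes to 87.2 kcal/mol. For that height, the blind forecast of 44.0 kcal/mol for the barrier in electronic energy above the minimum at the reactant end of the path at ωB97M-V/def2-TZVP//B3LYP-D3(BJ)/def2-SVP in the gas phase came out 43.2 kcal/mol too low.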